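I need the bonds that change in `C[S@@+:6]([CH2-:5])[CH2:1][CH3:3]>>C[S:6][CH3:5].[CH2:1]=[CH2:3]`. H3-C5 forms. H3-C3 breaks. C1-S6 breaks. That makes one new bond and two lost ones.

I read the left side carefully. S6 carries a positive formal charge and C5 a negative one. S6 holds three carbons: a methyl carbon, C5 and C1. C1 and C3 make up an ethyl group on sulfur, and H3 is bonded to C3.

Now the right side. The products are `C[S:6][CH3:5]` and `[CH2:1]=[CH2:3]`. The former H3 is bonded to C5 there, and S6 holds two carbons and carries no formal charge. C1 and C3 have left as one separate molecule. C3-C1 rises to a double bond.

As drawn, from left to right, this step is an alpha',beta elimination of a free sulfonium ylide over five centres, the ylide carbon taking the beta hydrogen, giving an alkene and a sulfide.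

That settles the connectivity, and energies come next. The saddle point and the minima on both sides were optimised at B3LYP-D3(BJ)/def2-SVP, in the gas phase. Every other level here is a single point on those geometries. How high is the barrier? What is the reaction energy? How far do these numbers differ from level to level?

Unless something else is named, an energy here is an electronic energy at B3LYP-D3(BJ)/def2-SVP in the gas phase, and a barrier is counted from the reactant at its lowest located minimum.

I begin with the level of the optimisation itself. For the climb from the ylide, the calculation gives a barrier of 10.4 kcal/mol in electronic energy above the reactant at its lowest located minimum at B3LYP-D3(BJ)/def2-SVP in the gas phase. For the whole step I note a -29.0 kcal/mol reaction energy in electronic energy between the separate, relaxed molecules of the two sides at B3LYP-D3(BJ)/def2-SVP in the gas phase.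

I take the single points one at a time, on the same structures. The one with B3LYP/6-31G(d) comes now. Its climb is a barrier of 11.4 kcal/mol in electronic energy above the reactant at its lowest located minimum at B3LYP/6-31G(d)//B3LYP-D3(BJ)/def2-SVP in the gas phase. Its value for the whole step is a -36.6 kcal/mol reaction energy in electronic energy between the separate, relaxed molecules of the two sides at B3LYP/6-31G(d)//B3LYP-D3(BJ)/def2-SVP in the gas phase. What is the shift? Set against B3LYP-D3(BJ)/def2-SVP, B3LYP/6-31G(d)//B3LYP-D3(BJ)/def2-SVP moves the barrier, counted from the reactant at its lowest located minimum, by 1.0 kcal/mol, which counts as about the same, both in electronic energy in the gas phase.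

I move on to the single point with M06-2X/def2-TZVP. Here the saddle point stands at a barrier of 18.3 kcal/mol in electronic energy above the reactant at its lowest located minimum at M06-2X/def2-TZVP//B3LYP-D3(BJ)/def2-SVP in the gas phase. The whole step comes to a -26.6 kcal/mol reaction energy in electronic energy between the separate, relaxed molecules of the two sides at M06-2X/def2-TZVP//B3LYP-D3(BJ)/def2-SVP in the gas phase. One question remains, the shift for this single point. Set against B3LYP-D3(BJ)/def2-SVP, M06-2X/def2-TZVP//B3LYP-D3(BJ)/def2-SVP raises the barrier, counted from the reactant at its lowest located minimum, by 7.9 kcal/mol, both in electronic energy in the gas phase.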